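`C[CH:9]1C[N:4]=[C:3](N)[O:5]1>>C[C-:9]1C[NH+:4]=[C:3](N)[O:5]1` The reactant is a five-membered ring holding one oxygen and one nitrogen, with an amino group on the carbon between them and a methyl group on the ring carbon next to oxygen. As drawn, one hydrogen changes its place across the ring: C9-H9 breaks and N4-H9 forms. The product is drawn with a carbanion centre and an iminium nitrogen in the same ring.

Bond by bond, the Wiberg order (IAO basis, at B3LYP-D3(BJ)/def2-SVP) at the reactant end of the path, then at the transition state, then at the product end: N4-H9 0.00, 0.51, 0.90; C9-H9 0.94, 0.37, 0.01; C3-N4 1.69, 1.27, 1.26; C3-O5 1.03, 1.24, 1.35. For the hydrogen H9, held between the ring carbon and the ring nitrogen, the vibrational analysis shows that the transition state has a single imaginary frequency of 1347i cm-1; the stretching of the two forming and breaking bonds in that mode is shared about evenly: C9-H9 52%, N4-H9 48%.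

Atom by atom, the IAO charge, at B3LYP-D3(BJ)/def2-SVP, in e at the reactant end of the path, the transition state, the product end: C9 0.09, -0.09, -0.22; H9 0.12, 0.17, 0.26; N4 -0.43, -0.44, -0.31; C3 0.42, 0.45, 0.48; O5 -0.38, -0.30, -0.30. C9 is the ring carbon that bears the methyl group and is bonded to the ring oxygen O5; it is the atom drawn with the negative formal charge in the product. In the computed charges, the largest shift toward negative charge among the named atoms on the way to the transition state is C9's: 0.18 e. About half of the shift in charge on the named atoms is done by the transition state.

For the passage of H9 from the methyl-bearing carbon to the ring nitrogen, the calculation finds an 80.8 kcal/mol barrier in electronic energy above the minimum at the reactant end of the path at ωB97M-V/def2-TZVP//B3LYP-D3(BJ)/def2-SVP in the gas phase.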